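`CS[C:2](=[S:1])[O:9][c:8]1ccccc1C(=O)C(F)(F)F>>CS[C:2]([S:1][c:8]1ccccc1C(=O)C(F)(F)F)=[O:9]`

`CS[C:2](=[S:1])[O:9][c:8]1ccccc1-c1ccc(Br)cc1>>CS[C:2]([S:1][c:8]1ccccc1-c1ccc(Br)cc1)=[O:9]`

As drawn, from left to right, either reaction is a 1,3 shift of an aryl group from oxygen to sulfur in O-aryl thiono compounds.

The two reactions differ in one group: a trifluoroacetyl group in the trifluoroacetyl member, a 4-bromophenyl group in the 4-bromophenyl member. In both reactants a benzene ring is joined through C8 to O9, and O9 is joined to C2. C2 is a thiocarbonyl carbon: it carries S1 by a double bond and a methylsulfanyl group by a single bond. In the trifluoroacetyl member the group is attached through its carbonyl carbon, which also bears a trifluoromethyl group. In the 4-bromophenyl member it is a second benzene ring, attached by a carbon-carbon bond and carrying bromine at the position opposite that link. The same bonds change in both reactions: C8-S1 forms and C8-O9 breaks, while O9-C2 rises to a double bond and C2-S1 drops to a single bond. The varied group stands on the ring carbon next to C8, an atom that gains one bond and loses another; it stands on none of O9, C2 or S1, and every bond inside it is drawn alike on both sides. Each product has S1 bridging C8 and C2, and C2 carries O9 as a carbonyl oxygen beside the methylsulfanyl group.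

For either member a barrier is the height above the reactant at its lowest located minimum; no lower barrier is named where the two lie within 1.0 kcal/mol; the kind of energy and the level stay the same throughout: electronic energy, at B3LYP-D3(BJ)/def2-SVP; each structure is the one optimised in the gas phase, with the solvent model added by a single-point calculation. In the gas phase the barrier is 36.7 kcal/mol for the trifluoroacetyl member and 40.8 kcal/mol for the 4-bromophenyl member; the gap is 4.1 kcal/mol, and the lower barrier is the trifluoroacetyl member's. The trifluoroacetyl member comes to a barrier of 36.9 kcal/mol in a conductor-like polarizable continuum model of acetonitrile, the 4-bromophenyl member to one of 42.0 kcal/mol, a gap of 5.1 kcal/mol with the trifluoroacetyl member as the lower. With the change of medium the trifluoroacetyl member's barrier moves by +0.2 kcal/mol and the 4-bromophenyl member's by +1.2 kcal/mol: the gap (the 4-bromophenyl member's barrier less the trifluoroacetyl member's) goes from +4.1 kcal/mol to +5.1 kcal/mol and so moves by 1.0 kcal/mol. With 160 pairs of 145 reactions of this class counted, 0.3 kcal/mol is the median size of a barrier's move and 0.2 kcal/mol that of a gap's; eight of ten gaps move by 0.6 kcal/mol or less; taken over the 41 pairs whose gap is called in the gas phase: the same order in the conductor-like model of acetonitrile in 31, the other order in none, too close to call in 10; the class's count takes in this pair too. Where a further pair of the class comes in, what the gap is in the gas phase serves as the estimate in the conductor-like model of acetonitrile, and eight of ten stay within 0.6 kcal/mol of that; the barriers themselves move somewhat further: 0.3 kcal/mol in the median against 0.2 kcal/mol, less than twice as far; how true the continuum model is lies outside these numbers. Worked on this pair: a move of 1.0 kcal/mol, beyond the allowance of 0.6 kcal/mol; the trifluoroacetyl member has the lower barrier in the gas phase and in the conductor-like model of acetonitrile alike: the order holds.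

How often such an estimate holds was counted on some computed cases of the class; for further cases it may hold less often.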